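`N#C[CH2:5][NH:8][CH:6]=O`

The bond to make is N8-H5 and the bond to break is C5-H5, as drawn in `N#C[CH2:5][NH:8][CH:6]=O>>N#C[CH-:5][NH2+:8][CH:6]=O`. The steps classed with this one are steps that start from one molecule, taken from two public data sets and computed anew; they share one pattern of bonds with it: a hydrogen-nitrogen bond forms and a carbon-hydrogen bond breaks. In the steps of one class the same bonds change and the same ones share an atom; the members have at most 9 non-hydrogen atoms.

The reactant is a small open-chain formamide with a cyanomethyl group on its nitrogen. C5 is the methylene carbon of that group: it bears two hydrogens, one of them H5, and it is bonded to the carbon of the cyano group and to N8. N8 is the amide nitrogen: it bears one hydrogen of its own and is bonded to C5 and to C6. C6 is the formyl carbon, with its own hydrogen and a double bond to oxygen. No atom of the reactant carries a formal charge. H5 sits on C5, and its new partner N8 is the direct neighbour of C5, with no atom between them. New in the product is the N8-H5 bond. N8 now bears two hydrogens besides C5 and C6, and a formal positive charge. C5 now bears a single hydrogen besides the cyano group and N8, and a formal negative charge. The two opposite charges stand on bonded neighbours, in a molecule that is neutral overall.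

Both barriers count from the minimum at the reactant end of the path, at B3LYP-D3(BJ)/def2-SVP in the gas phase, with geometries and harmonic frequencies of that level; in this class one molecule passes through the saddle point. A barrier with zero-point energy is the electronic barrier plus the change in the energy that vibrations retain at absolute zero. -4.1 kcal/mol: that is the correction of this step, whose barrier is 89.2 kcal/mol in electronic energy and 85.1 kcal/mol with zero-point energy. -3.7 kcal/mol is the median correction over 197 of the class's steps, and -4.3 kcal/mol to -3.2 kcal/mol holds four in five of them; the step told here lies inside that range. To estimate a further step of this class, take 3.7 kcal/mol off its electronic barrier and expect to be within 0.6 kcal/mol, as for at least four in five counted steps. Checked on this step itself: 85.5 kcal/mol from the rule, 85.1 kcal/mol from the calculation, a distance of 0.4 kcal/mol, inside the margin.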